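What sits on the reacting atoms? Take the methoxy member, `COc1cc[c:6](-[c:8]2[n:2][o:9][c:7](=O)[o:4]2)o1`. Its five-membered ring holds C8, N2, O9, C7 and O4, with a carbonyl oxygen outside the ring on C7. C8 carries the furan through C6, a furan carbon bonded to the furan oxygen. N2 carries nothing beyond its two ring neighbours.

The whole change is written `COc1cc[c:6](-[c:8]2[n:2][o:9][c:7](=O)[o:4]2)o1>>COc1cc[c:6]([N:2]=[C:8]=[O:4])o1.O=[C:7]=[O:9]`. One bond forms, C6-N2, and three break: C6-C8, N2-O9 and C7-O4. In the drawn products C8-O4 and O9-C7 each rises to a double bond. The five-membered ring is lost in this one step. Carbon dioxide leaves with C7 and O9, and the furan ends up on the nitrogen of an isocyanate, with N2, C8 and O4 in a row.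

What differs between the members? One group only, and it stands on the furan carbon that shares the furan oxygen with C6. It lies outside the five-membered ring and touches none of the reacting atoms. The atom that binds this group to the furan sorts the eight into four sets. The methoxy and tert-butoxy members bind through oxygen. The methyl, phenyl, acetyl and trifluoromethyl members bind through carbon; the trifluoromethyl member is drawn `O=c1onc(-c2ccc(C(F)(F)F)o2)o1`. The trimethylsilyl member binds through silicon, and the chloro member has its chlorine directly on the furan.

How should that group bear on the barrier? The forecaster reasoned that C6 would migrate toward a nitrogen growing electron-poor as its bond to oxygen broke. It reasoned that density pushed into C6 through the furan should stabilise the transition state, and that density drained from C6 should destabilise it. The forecaster expected that the two alkoxy groups would push hardest and give the lowest barriers. The tert-butoxy member should come below the methoxy member, its branched alkyl adding a slight inductive push. The methyl member should come next as a mild donor, and the phenyl member should sit just above it. The trimethylsilyl member would stay close to an unperturbed furan. The chloro member should stand higher, and the acetyl member should stand higher again as a conjugated acceptor. The forecaster judged that the trifluoromethyl member would have the highest barrier of all.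

How high are the barriers? Now the calculation speaks. Energies are given in electronic energy at ωB97M-V/def2-TZVP//B3LYP-D3(BJ)/def2-SVP in the gas phase, unless something else is named, and a barrier is counted from the reactant at its lowest located minimum. The blind forecast that the barriers would rise in the order the tert-butoxy member, the methoxy member, the methyl member, the phenyl member, the trimethylsilyl member, the chloro member, the acetyl member and the trifluoromethyl member holds as far as the calculation tells them apart: in rising order of the barrier in electronic energy above the reactant at its lowest located minimum at ωB97M-V/def2-TZVP//B3LYP-D3(BJ)/def2-SVP in the gas phase: the tert-butoxy member, 42.1 kcal/mol, and the methoxy member, 42.2 kcal/mol, about the same; the chloro member, 43.3 kcal/mol, and the methyl member, 43.3 kcal/mol, and the phenyl member, 43.5 kcal/mol, and the trifluoromethyl member, 43.6 kcal/mol, and the trimethylsilyl member, 43.6 kcal/mol, and the acetyl member, 43.7 kcal/mol, about the same. The spread comes to a range of 1.6 kcal/mol between the lowest and the highest value of the barrier in electronic energy above the reactant at its lowest located minimum at ωB97M-V/def2-TZVP//B3LYP-D3(BJ)/def2-SVP in the gas phase in the series. Beside it stands a range of 3.0 kcal/mol between the lowest and the highest value of the barrier in electronic energy above the reactant at its lowest located minimum at B3LYP-D3(BJ)/def2-SVP in the gas phase in the series.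

Where do the members differ at the saddle point? Two of the breaking bonds can be measured there, N2-O9 and C7-O4. For the two members bound through oxygen, the optimised structures have 1.99 Å for N2-O9 and 1.82 Å for C7-O4 at the transition state of the tert-butoxy member and 1.97 Å for N2-O9 and 1.86 Å for C7-O4 at the transition state of the methoxy member. Among the members bound through carbon, the calculation has 1.95 Å for N2-O9 and 1.97 Å for C7-O4 at the transition state of the methyl member and 1.96 Å for N2-O9 and 1.95 Å for C7-O4 at the transition state of the phenyl member. The remaining two members bound through carbon come with 1.91 Å for N2-O9 and 2.09 Å for C7-O4 at the transition state of the acetyl member and 1.90 Å for N2-O9 and 2.12 Å for C7-O4 at the transition state of the trifluoromethyl member. The silicon-bound and chlorine-bearing members have 1.95 Å for N2-O9 and 1.99 Å for C7-O4 at the transition state of the trimethylsilyl member and 1.93 Å for N2-O9 and 2.02 Å for C7-O4 at the transition state of the chloro member.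

Does the C7-O4 distance at the transition state go along with the barrier?

Among the eight members, in every pair that differs in both, the lower barrier in electronic energy above the reactant at its lowest located minimum at ωB97M-V/def2-TZVP//B3LYP-D3(BJ)/def2-SVP in the gas phase goes with the shorter C7-O4 distance at the transition state.

And the N2-O9 distance at the transition state?

Among the eight members, in every pair that differs in both, the lower barrier in electronic energy above the reactant at its lowest located minimum at ωB97M-V/def2-TZVP//B3LYP-D3(BJ)/def2-SVP in the gas phase goes with the longer N2-O9 distance at the transition state; in four further pairs the barrier differs though that distance does not.

How far has each bond come at the saddle point? The bond orders are of Wiberg's kind, in the IAO basis, at B3LYP-D3(BJ)/def2-SVP. The transition state is central in all eight members. The four forming and breaking bonds have made 41% of their change in bond order on average at the transition state of the tert-butoxy member. The four forming and breaking bonds have made 44% of their change in bond order on average at the transition state of the trifluoromethyl member. At the carbon that changes partners, C6-C8 and C6-N2 are about equally far along at the transition state of the trifluoromethyl member. C7-O4 is further along than C6-C8 at the transition state of the trifluoromethyl member. Turning to the two ring bonds of the methoxy member, N2-O9 and C7-O4 are about equally far along at the transition state of the methoxy member. The same two bonds in another member give at the transition state of the phenyl member, C7-O4 and N2-O9 are about equally far along.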